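`C/[CH:9]=[CH:5]\N.C=[CH:4][NH2:6]`

Four atoms make up the ring in which the bonds change at the saddle point: C4, C5, C9 and N6. The reaction is `C/[CH:9]=[CH:5]\N.C=[CH:4][NH2:6]>>C=[CH:4][C@@H:5](N)[C@@H:9](C)[NH2:6]`. One molecule, `C/[CH:9]=[CH:5]\N`, brings the double bond C5-C9. The other, `C=[CH:4][NH2:6]`, brings the amino nitrogen N6 and the carbon C4 that bears it.

What has to happen inside this ring? C5-C4 forms and C9-N6 forms. N6-C4 breaks. C5-C9 drops to a single bond. In the product `C=[CH:4][C@@H:5](N)[C@@H:9](C)[NH2:6]` the vinyl group stands on C5 and the amino group N6 stands on C9, beside the methyl group. The amino group that C5 carried from the start stays where it was.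

Where do the structures come from? The saddle point and the minima on both sides of it were optimised at B3LYP-D3(BJ)/def2-SVP. Every other level named below is a single point on those geometries.

How is an energy to be read in what comes next? Throughout, energies are given in electronic energy at B3LYP-D3(BJ)/def2-SVP in the gas phase, unless something else is named, and a barrier is counted from the separated molecules.

How high is the barrier at the level of the geometries? For the four-membered ring at the saddle point the calculation gives a barrier in electronic energy above the separated molecules at B3LYP-D3(BJ)/def2-SVP in the gas phase that comes to 59.4 kcal/mol.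

What does the same level yield once its dispersion term is left out? The single points lead to a barrier in electronic energy above the separated molecules at B3LYP/def2-SVP//B3LYP-D3(BJ)/def2-SVP in the gas phase that comes to 65.4 kcal/mol.

What is the result with another functional and another basis set? Here the computed value is a barrier in electronic energy above the separated molecules at M06-2X/def2-TZVP//B3LYP-D3(BJ)/def2-SVP in the gas phase that comes to 63.8 kcal/mol.

And at the fourth level? The answer is a barrier in electronic energy above the separated molecules at ωB97M-V/def2-TZVP//B3LYP-D3(BJ)/def2-SVP in the gas phase that comes to 63.2 kcal/mol.

With the four barriers told, the shifts against the level of the geometries come next, in the same order. What does the dispersion term do? According to the calculation, at B3LYP-D3(BJ)/def2-SVP, in electronic energy, the D3(BJ) dispersion term lowers the barrier, counted from the separated molecules, by 6.1 kcal/mol.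

What is the shift for the third level? For this saddle point, going from B3LYP-D3(BJ)/def2-SVP to M06-2X/def2-TZVP//B3LYP-D3(BJ)/def2-SVP, in electronic energy in the gas phase, raises the barrier, counted from the separated molecules, by 4.5 kcal/mol.

What is it for the fourth? For the same step, going from B3LYP-D3(BJ)/def2-SVP to ωB97M-V/def2-TZVP//B3LYP-D3(BJ)/def2-SVP, in electronic energy in the gas phase, raises the barrier, counted from the separated molecules, by 3.9 kcal/mol.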